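Start with the groups on the drawing: `C/[N+:1]([CH2-:2])=[CH:9]/C.C/[CH:7]=[CH:3]/CC#N>>C[N:1]1[CH2:2][C@@H:3](CC#N)[C@H:7](C)[C@H:9]1C`. In the left-hand molecule, N1 carries a methyl group and a formal positive charge. C2 is a bare methylene end with a formal negative charge. C9 is joined to N1 by a double bond and bears a methyl group. On the alkene, C7 bears a methyl group. C3 bears a cyanomethyl group, with a methylene between the double bond and the cyano group. The product is a five-membered ring of N1, C2, C3, C7 and C9. Two new bonds must form, C9-C7 and C2-C3. C9-N1 drops to a single bond, and C7-C3 drops to a single bond.

The step drawn here, read from left to right, is a 1,3-dipolar cycloaddition of an azomethine ylide to an alkene.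

The forecaster reasoned that the ylide would be a high-energy and charge-separated species and that this would keep the barrier down. The forecaster argued that the cyano group would give the alkene only a mild pull across its saturated spacer. It expected some charge transfer from the nucleophilic C2 end toward the alkene to help. It expected the unactivated alkene and its two substituents to push the barrier back up. The forecaster reasoned that two pi bonds would become two single bonds and that the charge separation of the ylide would be quenched. It expected a downhill step. It thought the substituents on the new ring and the lost delocalization of the ylide would take something back.

A chemist asking for the barrier of this step can be handed several numbers for one and the same saddle point, all of them correct. Unless something else is named, an energy here is an electronic energy at ωB97M-V/def2-TZVP on geometries from B3LYP-D3(BJ)/def2-SVP in the gas phase and a barrier is counted from the separated molecules. The calculation finds a barrier of 2.7 kcal/mol in electronic energy above the separated molecules at ωB97M-V/def2-TZVP//B3LYP-D3(BJ)/def2-SVP in the gas phase. The blind forecast of 15.0 kcal/mol for the barrier in electronic energy above the separated molecules at ωB97M-V/def2-TZVP//B3LYP-D3(BJ)/def2-SVP in the gas phase turned out 12.3 kcal/mol too high.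

Zero-point energy gives a barrier of 4.8 kcal/mol in electronic energy with zero-point energy above the separated molecules at ωB97M-V/def2-TZVP//B3LYP-D3(BJ)/def2-SVP in the gas phase. The enthalpy of activation is the heat content of the saddle point minus that of the separated molecules, with vibrational energy and the pressure-volume term counted in. For this step the enthalpy picture shows a barrier of 4.0 kcal/mol in enthalpy above the separated molecules at ωB97M-V/def2-TZVP//B3LYP-D3(BJ)/def2-SVP in the gas phase. The harmonic free energy comes out as a barrier of 18.2 kcal/mol in free energy (harmonic, 1 atm) above the separated molecules at ωB97M-V/def2-TZVP//B3LYP-D3(BJ)/def2-SVP in the gas phase. Treating the low modes after Grimme gives a barrier of 18.5 kcal/mol in free energy (low modes after Grimme, 1 atm) above the separated molecules at ωB97M-V/def2-TZVP//B3LYP-D3(BJ)/def2-SVP in the gas phase. The last choice is the standard state. The harmonic treatment now shows a barrier of 16.3 kcal/mol in free energy (harmonic, 1 M) above the separated molecules at ωB97M-V/def2-TZVP//B3LYP-D3(BJ)/def2-SVP in the gas phase. The Grimme treatment shows a barrier of 16.6 kcal/mol in free energy (low modes after Grimme, 1 M) above the separated molecules at ωB97M-V/def2-TZVP//B3LYP-D3(BJ)/def2-SVP in the gas phase.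

Where does the step lead? The path ends with a reaction energy that comes to -65.3 kcal/mol in electronic energy between the minima at the two ends of the path at ωB97M-V/def2-TZVP//B3LYP-D3(BJ)/def2-SVP in the gas phase. The same two minima give a reaction energy that comes to -58.8 kcal/mol in electronic energy between the minima at the two ends of the path at B3LYP-D3(BJ)/def2-SVP in the gas phase. The separated molecules give a reaction energy that comes to -73.0 kcal/mol in electronic energy between the separate, relaxed molecules of the two sides at ωB97M-V/def2-TZVP//B3LYP-D3(BJ)/def2-SVP in the gas phase. The blind forecast of -42.0 kcal/mol for the reaction energy in electronic energy between the separate, relaxed molecules of the two sides at ωB97M-V/def2-TZVP//B3LYP-D3(BJ)/def2-SVP in the gas phase turned out 31.0 kcal/mol too high.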